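At what point of its path does the saddle point of the step `C[C@:9]1(OC(F)(F)F)[CH:2]=[CH:7][CH2:4]1>>C/[C:9](OC(F)(F)F)=[CH:2]\[CH:7]=[CH2:4]` lie, and where does that point stand among the steps of its class?

The bond that has to break is C9-C4. C9-C2 rises to a double bond, C7-C4 rises to a double bond, and C2-C7 drops to a single bond. As drawn, from left to right, this step is an electrocyclic ring opening of a cyclobutene.

The reactant is a cyclobutene, a four-membered carbon ring with one double bond in it. Going round that ring, the atoms run C9, C2, C7, C4, with C4 joined back to C9. The double bond of the reactant is C2-C7, and the other three ring bonds are single. All four atoms whose bonds change are carbon.

These four atoms carry very different groups. C9 bears no hydrogen: beside its two ring bonds it carries a methyl group and a trifluoromethoxy group, and it is a stereocentre as drawn. The oxygen of that group is bonded directly to C9, and the three fluorines stand on the carbon at the other side of the oxygen. C2 stands next to C9 and carries one hydrogen. C7 also carries one hydrogen. C4 is a methylene carbon with two hydrogens and no further group.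

The product is an open chain of the same four carbons, a conjugated diene. Its double bonds are C9-C2 and C7-C4, and the single bond between them is C2-C7. C4 is now the methylene end of the diene, and C9 is the other end, still bearing both of its groups. As drawn, the methyl group on C9 stands cis to C7 across the double bond to C2, and the trifluoromethoxy group stands trans to C7.

How far a bond has come means the share that it has made of its change in Wiberg bond order between the path's two ends; energies are electronic, at B3LYP-D3(BJ)/def2-SVP, in the gas phase, counted from the minimum at the reactant end of the path. 30.9 kcal/mol is the barrier, -8.4 kcal/mol the reaction energy. At the saddle point C9-C4 measures 2.18 Å (bond order 0.53). At the saddle point the breaking bond has come 49% of its way; its class, 210 steps computed alike, has a median of 45%, with eight of ten from 41% to 49%: this step lies at the upper edge of that span, within a point of its end. Of these steps the half with a reaction energy of -9.5 kcal/mol or under has its saddle points at a median of 46%, the other half at 43%: 3 points apart, the more downhill half the further along, but step by step no tie bears it out (a correlation of +0.08 between reaction energy and progress): in this class the two halves do not part clearly; this step is of the less downhill half. Three classes computed alike, in the order of their median reaction energies, each with that median and with the median of how far the bonds have come at its saddle points: 120 steps of the kind a 1,3-dipolar cycloaddition of an azomethine imine to an alkene: -37.5 kcal/mol, 31%; 97 steps of the kind a transfer of two hydrogens from an amine borane to a carbonyl group: -15.3 kcal/mol, 38%; this step's own class, 210 steps: -9.5 kcal/mol, 45%. Within 4 points of the median of this step's class: there lie eight of ten or more of its steps, and so much a next step of the class has to allow for.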